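`C[N+:6](=[CH2:5])[CH2-:4].C1CC1[C:7]#[CH:2]`

A methyl group sits on N6 of `C[N+:6](=[CH2:5])[CH2-:4]`, and a cyclopropyl group sits on C7 of `C1CC1[C:7]#[CH:2]`, the alkyne carbon next to C2, which carries one hydrogen. The product side is `C[N:6]1[CH2:5][CH:2]=[C:7](C2CC2)[CH2:4]1`. As drawn, from left to right, this step is a 1,3-dipolar cycloaddition of an azomethine ylide to an alkyne. In the ylide, N6 carries the positive formal charge and a double bond to the methylene end C5, while the methylene end C4, singly bonded to N6, carries the negative formal charge. C7 and C2 share a triple bond. Two new bonds appear on the product side: C5-C2 forms and C4-C7 forms. No bond breaks as drawn. C5-N6 drops to a single bond, and C2-C7 drops to a double bond. The formal charges on N6 and C4 are gone on the product side. The product is a five-membered ring of one nitrogen and four carbons, with one carbon-carbon double bond. All energies are electronic energies in the gas phase; the two levels differ in how the energy is computed, not in the structures: the geometries are those of B3LYP-D3(BJ)/def2-SVP; reaction energies are differences between the separate, relaxed molecules of the two sides. At B3LYP/def2-SVP this step's reaction energy is -79.1 kcal/mol; at B3LYP-D3(BJ)/def2-SVP it is -85.1 kcal/mol: a shift of -6.0 kcal/mol. Within the class, over 482 counted steps, the shift has its median at -7.4 kcal/mol; -9.2 kcal/mol to -6.0 kcal/mol holds eight of ten; among those counted, this step lies at the upper end of that span. For a further step of this class, the reaction energy at B3LYP-D3(BJ)/def2-SVP is estimated as the one at B3LYP/def2-SVP less 7.4 kcal/mol, with a margin of 1.8 kcal/mol (how far that span reaches from its median); what the margin covers is the shift's spread among the counted steps, not the error of either level. For this step the rule yields -79.1 kcal/mol less 7.4 kcal/mol, that is -86.5 kcal/mol, against -85.1 kcal/mol at B3LYP-D3(BJ)/def2-SVP, 1.4 kcal/mol away, inside the margin.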